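Two bonds have to be made in `COC(=O)[c:8]1[n:11][n:1][cH:4][n:9][n:3]1.CO[C:7]#[CH:10]>>COC(=O)[C@:8]12[N:11]=[N:1][C@H:4]([N:9]=[N:3]1)[C:7](OC)=[CH:10]2`: C8-C10 and C4-C7, and no bond is lost outright. What else has to change? Look at the six-membered ring: it carries the ester group on C8 and a hydrogen on C4, while the alkyne carries its methoxy group on C7. In the drawn product, C8-N3, C8-N11, N9-C4 and N1-C4 each drop to a single bond. N3-N9 and N11-N1 each rise to a double bond, and C10-C7 drops to a double bond.

The step drawn here, read from left to right, is a Diels-Alder reaction of an azine with an alkyne.

Where does the saddle point of this step come from? It and the minima on both sides were optimised at B3LYP-D3(BJ)/def2-SVP, and every other level you meet here is a single point on those geometries. So two questions are open. How far does the barrier of this one saddle point differ from level to level, and in which direction does each single point take it? What follows is electronic energy at B3LYP-D3(BJ)/def2-SVP in the gas phase, with each barrier counted from the separated molecules, wherever nothing else is named.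

Start by leaving the geometry's own level with its basis set unchanged. In electronic energy in the gas phase, the change from B3LYP-D3(BJ)/def2-SVP to B3LYP/def2-SVP//B3LYP-D3(BJ)/def2-SVP raises the barrier, counted from the separated molecules, by 7.7 kcal/mol. Now change the basis set and keep the rest of the name. In electronic energy in the gas phase, the change from B3LYP-D3(BJ)/def2-SVP to B3LYP-D3(BJ)/def2-TZVP//B3LYP-D3(BJ)/def2-SVP raises the barrier, counted from the separated molecules, by 2.9 kcal/mol. Next comes a level with a different name altogether. In electronic energy in the gas phase, the change from B3LYP-D3(BJ)/def2-SVP to M06-2X/6-311+G(d,p)//B3LYP-D3(BJ)/def2-SVP raises the barrier, counted from the separated molecules, by 2.6 kcal/mol. Two single points remain, and their names belong to one family, with one basis set after the other. In electronic energy in the gas phase, the change from B3LYP-D3(BJ)/def2-SVP to PBE0-D3(BJ)/def2-SVP//B3LYP-D3(BJ)/def2-SVP lowers the barrier, counted from the separated molecules, by 2.8 kcal/mol. In electronic energy in the gas phase, the change from B3LYP-D3(BJ)/def2-SVP to PBE0-D3(BJ)/def2-TZVP//B3LYP-D3(BJ)/def2-SVP moves the barrier, counted from the separated molecules, by 0.5 kcal/mol: the two values count as about the same.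

What, then, is the barrier itself at each level? Take the levels in the same order, beginning with the geometry's own. The barrier in electronic energy above the separated molecules in the gas phase, always with the saddle point and the minima on both sides as optimised at B3LYP-D3(BJ)/def2-SVP, comes to 9.7 kcal/mol at B3LYP-D3(BJ)/def2-SVP, 17.4 kcal/mol at B3LYP/def2-SVP, 12.6 kcal/mol at B3LYP-D3(BJ)/def2-TZVP, 12.3 kcal/mol at M06-2X/6-311+G(d,p), 6.9 kcal/mol at PBE0-D3(BJ)/def2-SVP and 9.2 kcal/mol at PBE0-D3(BJ)/def2-TZVP.

What separates the two drawn sides in energy, with `COC1=C[C@]2(C(=O)OC)N=N[C@H]1N=N2` on the right? Keep the same order of levels. The series opens with a -53.0 kcal/mol reaction energy at B3LYP-D3(BJ)/def2-SVP in the gas phase, in electronic energy, between the separate, relaxed molecules of the two sides. Next comes a -45.1 kcal/mol reaction energy at B3LYP/def2-SVP//B3LYP-D3(BJ)/def2-SVP in the gas phase, in electronic energy, between the separate, relaxed molecules of the two sides. The change of basis set brings a -48.4 kcal/mol reaction energy at B3LYP-D3(BJ)/def2-TZVP//B3LYP-D3(BJ)/def2-SVP in the gas phase, in electronic energy, between the separate, relaxed molecules of the two sides. Then you meet a -52.4 kcal/mol reaction energy at M06-2X/6-311+G(d,p)//B3LYP-D3(BJ)/def2-SVP in the gas phase, in electronic energy, between the separate, relaxed molecules of the two sides. The family with two basis sets opens with a -61.9 kcal/mol reaction energy at PBE0-D3(BJ)/def2-SVP//B3LYP-D3(BJ)/def2-SVP in the gas phase, in electronic energy, between the separate, relaxed molecules of the two sides. The series closes with a -58.6 kcal/mol reaction energy at PBE0-D3(BJ)/def2-TZVP//B3LYP-D3(BJ)/def2-SVP in the gas phase, in electronic energy, between the separate, relaxed molecules of the two sides.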